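What has to be known at the outset is the reaction as drawn: `C[N+:5](C)([CH2:1][CH3:7])[CH-:4][c:3]1cccc(F)c1>>[CH2:7]=[CH2:1].C[N:5](C)[CH2:4][c:3]1cccc(F)c1`. The forecaster thought first of C4 as a base, a negatively charged carbon that would reach for H7 on C7. The step drawn here, read from left to right, is an alpha',beta elimination of a free ammonium ylide over five centres, the ylide carbon taking the beta hydrogen, giving an alkene and a tertiary amine.

Before trusting that thought, it is worth asking what the drawing itself settles. C4 carries a formal negative charge and sits on N5, which carries a formal positive charge and two methyl groups. The fluorophenyl ring stands on C4. The ethyl arm runs from N5 through C1 to C7, and H7 is one of the hydrogens on C7. As drawn, H7-C4 forms, H7-C7 breaks and C1-N5 breaks, and C7-C1 rises to a double bond. N5 ends as a neutral amine nitrogen.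

The drawing settles nothing about how hard the passage of H7 is, so what could be argued from it? The forecaster reasoned that electrons from the breaking H7-C7 bond would push into C1-N5 as H7 moved across. It expected the fluorophenyl ring to spread the negative charge of C4 and temper the basicity of that carbon. It assumed that the hydrogens on C7 would be acidified by nothing beyond the neighbouring ammonium centre. The forecaster concluded that the proton transfer should be the harder part of one concerted motion.

And where on the path should the saddle point lie? The forecaster argued that a charge-separated species going over to two neutral molecules should make the step strongly downhill, and that this should favour a transition state that is not late. It reasoned that the constrained cyclic arrangement of C4, N5, C1, C7 and H7 should keep it from being very early. The tempered basicity of C4 should work the same way. The forecaster judged the transition state central. It expected H7 to stand part way between C7 and C4, with C1-N5 noticeably but not fully stretched. It guessed a figure for the barrier and a figure for each of those two distances.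

Each of these claims needs its own test, and the energies come first. How is a height to be counted here? Barriers are counted from the reactant at its lowest located minimum; unless something else is named they are given in free energy (harmonic, 1 M), in the gas phase, at PBE0-D3(BJ)/def2-TZVP//B3LYP-D3(BJ)/def2-SVP. For the whole step the calculation arrives at a reaction energy in free energy (harmonic, 1 M) between the separate, relaxed molecules of the two sides at PBE0-D3(BJ)/def2-TZVP//B3LYP-D3(BJ)/def2-SVP in the gas phase that comes to -36.0 kcal/mol. How high is the pass on the way there? The optimised saddle point stands at a 10.4 kcal/mol barrier in free energy (harmonic, 1 M) above the reactant at its lowest located minimum at PBE0-D3(BJ)/def2-TZVP//B3LYP-D3(BJ)/def2-SVP in the gas phase. The blind forecast of 25.0 kcal/mol for the barrier in free energy (harmonic, 1 M) above the reactant at its lowest located minimum at PBE0-D3(BJ)/def2-TZVP//B3LYP-D3(BJ)/def2-SVP in the gas phase came out 14.6 kcal/mol too high.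

Where, then, does H7 stand at that saddle point? Its old bond starts the path as H7-C7 at 1.10 Å at the reactant end of the path, and the transition state has H7-C7 at 1.22 Å at the transition state. On the receiving side the product end has H7-C4 at 1.10 Å at the product end of the path, and the transition state has H7-C4 at 1.67 Å at the transition state. The forecast of 1.40 Å for H7-C4 came out 0.27 Å too short.

What of the bond to nitrogen? The computed path has C1-N5 at 1.54 Å at the reactant end of the path and C1-N5 at 2.24 Å at the transition state. The forecast of 1.98 Å for C1-N5 came out 0.26 Å too short.

Distances of different bonds are hard to compare directly, so what measure can be laid across all of them? The bond orders are of Wiberg's kind, in the IAO basis and the charges are IAO charges, at B3LYP-D3(BJ)/def2-SVP. Where does the charge sit along the way? The calculation assigns a charge of -0.39 e on C4 at the reactant end of the path and a charge of -0.19 e on C4 at the transition state. Beside these stand a charge of 0.09 e on N5 at the reactant end of the path and a charge of -0.06 e on N5 at the transition state.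

How far has each bond travelled? The saddle point carries an H7-C4 bond order of 0.25, an H7-C7 bond order of 0.67 and a C1-N5 bond order of 0.32. H7-C4 has made 27% of its change in bond order, and H7-C7 has made 29% of its change in bond order. C1-N5 has made 65% of its change in bond order. Is there a sequence among them? Along the path H7-C7 and H7-C4 change together, and along the path H7-C4 lags behind C1-N5. The path has a single stage, with a synchronicity of 0.69 at the transition state. On average the three forming and breaking bonds stand at 40% of their change in bond order at the transition state. The blind forecast that the transition state would be central holds: the saddle point is central.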